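Start with what the forecaster could see, and what it could not. It saw the two drawn structures, the list of bonds that change, the method and the medium. It saw no energy, no length, no bond order. You are in the same position for the next few minutes, so look at the drawings with me.

The reactant is `O=CC1C[CH:2](O)[CH2:1][NH:6]1`, a five-membered ring made of one nitrogen and four carbons. C1 is the methylene carbon next to N6. C2 is its neighbour on the other side and carries the hydroxyl group. The carbon on the other side of N6 carries the aldehyde group. The product is `[H]/[C-:1]=[NH+:6]/C(C=O)C[CH2:2]O`, an open chain. What has to happen? C2-C1 breaks, which opens the ring. C1-H1 breaks and C2-H1 forms, so the hydrogen crosses from one carbon to the other. In the product as drawn, C1 has a formal negative charge and N6 a formal positive one, and C1-N6 rises to a double bond. C1, C2 and H1 are the three atoms among which the hydrogen moves, and N6 stands next to them.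

How did the forecaster argue from this? The forecaster reasoned that the hydrogen would have to cross the very bond that is being cut, in a tight triangle of three atoms. It thought that a product with separated charges, with nothing around it to steady them, should lie a long way above the closed ring. The forecaster judged that neither the hydroxyl group nor the aldehyde group would give any help. It reasoned that a hydrogen shared between two carbons which are moving apart should cost a great deal, and it expected a very high barrier on that ground. The forecaster inferred that a transition state on the way to such a product would look like that product. It therefore expected the ring bond to be stretched toward breaking, and it expected the old bond to hydrogen to be clearly lengthened as well.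

Now to the calculated geometry, beginning with the ring bond. The optimised reactant has C2-C1 measuring 1.54 Å at the reactant end of the path, and the saddle point has C2-C1 measuring 2.48 Å at the transition state. The forecast of 2.05 Å for C2-C1 was 0.43 Å too short.

What about the hydrogen? You find C1-H1 measuring 1.10 Å at the reactant end of the path, and then C1-H1 measuring 1.20 Å at the transition state. On this bond, the forecast of 1.35 Å for C1-H1 was 0.15 Å too long, which counts as a hit. For the hydrogen's two partners, C1-H1 at the transition state, 1.20 Å, is shorter than C2-H1, 1.53 Å.

Lengths are one view of a saddle point; bond orders are another. A word on definitions before you use them: the charges are IAO charges and the bond orders are of Wiberg's kind, in the IAO basis, at B3LYP-D3(BJ)/def2-SVP. For the ring bond, C2-C1 has made 59% of its change in bond order at the transition state. For the bond that the hydrogen leaves, C1-H1 has made 28% of its change in bond order, and for the one it enters, C2-H1 has made 28% of its change in bond order. The bond to nitrogen appears as C1-N6 with a bond order of 1.30. Over the set, the three forming and breaking bonds have made 39% of their change in bond order on average. Where does that place the saddle point along the path? The blind forecast that the transition state would be late does not hold: the transition state is early.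

There remains the height of the climb. You need a convention for the energies: barriers are counted from the minimum at the reactant end of the path; unless something else is named they are given in electronic energy, in the gas phase, at ωB97M-V/def2-TZVP//B3LYP-D3(BJ)/def2-SVP. How far above the ring does the open chain lie? Between the two ends the calculation finds a reaction energy of 47.8 kcal/mol in electronic energy between the minima at the two ends of the path at ωB97M-V/def2-TZVP//B3LYP-D3(BJ)/def2-SVP in the gas phase. For the barrier you have three methods on the same structures. The method that produced the geometries yields a barrier of 73.0 kcal/mol in electronic energy above the minimum at the reactant end of the path at B3LYP-D3(BJ)/def2-SVP in the gas phase. A second functional returns a barrier of 81.8 kcal/mol in electronic energy above the minimum at the reactant end of the path at M06-2X/def2-TZVP//B3LYP-D3(BJ)/def2-SVP in the gas phase. The third one assigns the step a barrier of 82.9 kcal/mol in electronic energy above the minimum at the reactant end of the path at ωB97M-V/def2-TZVP//B3LYP-D3(BJ)/def2-SVP in the gas phase. Against that value, the blind forecast of 80.0 kcal/mol for the barrier in electronic energy above the minimum at the reactant end of the path at ωB97M-V/def2-TZVP//B3LYP-D3(BJ)/def2-SVP in the gas phase was 2.9 kcal/mol too low.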